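Bonds to sort out in `FC(F)(F)[C:6]#[N+:3][O-:4].O=[N+]([O-])/[CH:8]=[CH:9]/C1CC1>>O=[N+]([O-])[C@@H:8]1[C:6](C(F)(F)F)=[N:3][O:4][C@H:9]1C1CC1`: C6-C8 and O4-C9 are the new ones. As drawn, from left to right, this step is a 1,3-dipolar cycloaddition of a nitrile oxide to an alkene. The nitrile oxide `[O-:4][N+:3]#[C:6]C(F)(F)F` is a chain of three atoms, C6, N3 and O4, with a triple bond between C6 and N3, a formal plus charge on N3 and a formal minus charge on O4. C6 carries a trifluoromethyl group. The alkene `O=[N+]([O-])/[CH:8]=[CH:9]/C1CC1` has its double bond between C8 and C9, drawn trans. C8 carries a nitro group and one hydrogen; C9 carries a cyclopropyl group and one hydrogen. Note the pairing: the carbon end of the nitrile oxide bonds to the nitro-bearing C8, and the oxygen end bonds to the cyclopropyl-bearing C9. C6-N3 drops to a double bond, and C8-C9 drops to a single bond. The formal charges on N3 and O4 are gone in the product `O=[N+]([O-])[C@@H:8]1[C:6](C(F)(F)F)=[N:3][O:4][C@H:9]1C1CC1`, a five-membered ring running C6, N3, O4, C9, C8. O4 now has two neighbours, N3 and C9. C8 has four single bonds, to the nitro nitrogen, C6, C9 and hydrogen. C9 has four as well, to O4, C8, a cyclopropyl carbon and hydrogen. Both C8 and C9 are drawn as stereocentres in the product. Barriers are heights above the separated molecules; nothing was optimised in a solvent model: the gas-phase geometries are kept, and the energy in such a model is computed on them as they are; one level serves throughout, B3LYP-D3(BJ)/def2-SVP, and the energies are electronic. From the gas phase to a conductor-like polarizable continuum model of toluene this step's barrier goes from 7.3 kcal/mol to 8.1 kcal/mol: the change of medium shifts the barrier by +0.8 kcal/mol. Among the steps counted for the class, 1,540 in all, eight of ten shifts lie from +0.5 kcal/mol to +1.5 kcal/mol, around a median of +0.9 kcal/mol; this step is one of the counted; it lies within that span. Should a further step of the class come up, the class's rule gives that step's barrier in the conductor-like model of toluene as the one in the gas phase plus 0.9 kcal/mol, in most cases within 0.6 kcal/mol, the span's greatest distance from the median; the margin is on the shift alone, not on how true the continuum model is; the margin of this class is larger than half of its median shift (0.6 kcal/mol against 0.9 kcal/mol): in eight of ten counted steps the barrier shifts the same way, by +0.5 kcal/mol at one end and +1.5 kcal/mol at the other. This step's barrier by the rule is 7.3 kcal/mol plus 0.9 kcal/mol, which is 8.2 kcal/mol; in the conductor-like model of toluene the calculation finds 8.1 kcal/mol; the gap, 0.1 kcal/mol, lies inside the margin; the barrier in the gas phase, left as it is, lies 0.8 kcal/mol from the value computed in the conductor-like model of toluene.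

How often such an estimate holds was counted on some computed cases of the class; for further cases it may hold less often.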